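In the step `CC[C:7](=O)[N:5](C)/[CH:6]=[N:1]/c1ccccc1>>CC[C:7](=O)[N:1](c1ccccc1)/[CH:6]=[N:5]/C`, the bond C7-N1 has to be made and the bond C7-N5 has to be broken. As drawn, from left to right, this step is a 1,3-shift of an acyl group between the two nitrogens of an amidine. C7 is the carbonyl carbon of the acyl group, and in the reactant it stands on N5, the nitrogen that carries the methyl group. In the product it stands on N1, the nitrogen that carries the phenyl ring. C6, with its one hydrogen, stays bonded to both nitrogens. Read from the drawing, N5-C6 rises to a double bond and C6-N1 drops to a single bond, so the two nitrogens trade roles in the amidine.

The saddle point between these two structures and the minima on both sides were optimised at B3LYP-D3(BJ)/def2-SVP, and every other level in this discussion is a single point on those structures. How high does that saddle point stand above the reactant? How far does the number differ from one level to another? And where does the product stand against the reactant at each level? Throughout, the level is B3LYP-D3(BJ)/def2-SVP in the gas phase, the energies are given in electronic energy and a barrier is counted from the reactant at its lowest located minimum, unless something else is named.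

Three levels stand beside the geometry's own, and the shifts come ahead of the barriers. The first of them keeps the basis set of the optimisation: from B3LYP-D3(BJ)/def2-SVP to B3LYP/def2-SVP//B3LYP-D3(BJ)/def2-SVP the barrier, counted from the reactant at its lowest located minimum, moves by 0.5 kcal/mol: the two values count as about the same; both barriers are in electronic energy in the gas phase. The second keeps the functional of the optimisation and takes another basis set: from B3LYP-D3(BJ)/def2-SVP to B3LYP-D3(BJ)/def2-TZVP//B3LYP-D3(BJ)/def2-SVP the barrier, counted from the reactant at its lowest located minimum, moves by 0.6 kcal/mol: the two values count as about the same; both barriers are in electronic energy in the gas phase. The third takes another functional on that second basis set: from B3LYP-D3(BJ)/def2-SVP to PBE0-D3(BJ)/def2-TZVP//B3LYP-D3(BJ)/def2-SVP the barrier, counted from the reactant at its lowest located minimum, moves by 0.6 kcal/mol: the two values count as about the same; both barriers are in electronic energy in the gas phase.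

Now the barriers themselves, in the same order. For C7 on its way from N5 to N1, the optimised structures give a barrier that comes to 37.3 kcal/mol above the reactant at its lowest located minimum, in electronic energy at B3LYP-D3(BJ)/def2-SVP in the gas phase. The first of the three levels assigns a barrier that comes to 37.8 kcal/mol above the reactant at its lowest located minimum, in electronic energy at B3LYP/def2-SVP//B3LYP-D3(BJ)/def2-SVP in the gas phase. The second brings a barrier that comes to 37.9 kcal/mol above the reactant at its lowest located minimum, in electronic energy at B3LYP-D3(BJ)/def2-TZVP//B3LYP-D3(BJ)/def2-SVP in the gas phase. The third stands at a barrier that comes to 36.7 kcal/mol above the reactant at its lowest located minimum, in electronic energy at PBE0-D3(BJ)/def2-TZVP//B3LYP-D3(BJ)/def2-SVP in the gas phase.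

The two ends of the path remain: the acyl group on N5 and the acyl group on N1. For these two ends, the geometry's own level has a reaction energy of 4.0 kcal/mol between the reactant and the product, each at its lowest located minimum, in electronic energy at B3LYP-D3(BJ)/def2-SVP in the gas phase. The first of the three levels yields a reaction energy of 5.0 kcal/mol between the reactant and the product, each at its lowest located minimum, in electronic energy at B3LYP/def2-SVP//B3LYP-D3(BJ)/def2-SVP in the gas phase. The second comes out with a reaction energy of 4.3 kcal/mol between the reactant and the product, each at its lowest located minimum, in electronic energy at B3LYP-D3(BJ)/def2-TZVP//B3LYP-D3(BJ)/def2-SVP in the gas phase. The third arrives at a reaction energy of 4.7 kcal/mol between the reactant and the product, each at its lowest located minimum, in electronic energy at PBE0-D3(BJ)/def2-TZVP//B3LYP-D3(BJ)/def2-SVP in the gas phase.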